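The bonds we have to make and break stand in this drawing: `C[C:5](=O)[O:1]/[C:2](C)=[CH:7]\[C:4](c1cccc(Cl)c1)=[O:6]>>C[C:5](=O)[O:6]/[C:4](c1cccc(Cl)c1)=[CH:7]\[C:2](C)=[O:1]`. O6-C5 forms and O1-C5 breaks. C5 is the carbonyl carbon of the acetyl group, and it leaves one oxygen for the other. Let us read along the chain that links the two oxygens. O1 is bonded to C2, which carries a methyl group. C2 is double-bonded to C7, C7 is joined to C4, C4 carries the chlorophenyl ring, and C4 is double-bonded to O6.

The drawing asks for changes along this chain as well. C4-C7 rises to a double bond. C2-O1 rises to a double bond. O6-C4 drops to a single bond. C7-C2 drops to a single bond. The step drawn here, read from left to right, is a 1,5-shift of an acyl group between the two oxygens of an enol ester of a 1,3-dicarbonyl compound.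

We locate the saddle point and the minima on both sides at B3LYP-D3(BJ)/def2-SVP, and every other level on our list is a single point on those geometries. Some questions are open now. How high is the barrier for carrying C5 across? How far does that number differ from level to level for this saddle point? And how far apart do the two sides of the drawing lie? The level is B3LYP-D3(BJ)/def2-SVP in the gas phase and the energies are given in electronic energy, unless something else is named; a barrier is counted from the reactant at its lowest located minimum.

We head the column on the board with a barrier in electronic energy above the reactant at its lowest located minimum at B3LYP-D3(BJ)/def2-SVP in the gas phase that comes to 12.0 kcal/mol. What do we get when the basis set is exchanged and the functional stays? Beside the first entry we write a barrier in electronic energy above the reactant at its lowest located minimum at B3LYP-D3(BJ)/6-31G(d)//B3LYP-D3(BJ)/def2-SVP in the gas phase that comes to 11.4 kcal/mol. Now we exchange the functional and keep the basis set of the optimisation. The board then takes a barrier in electronic energy above the reactant at its lowest located minimum at PBE0-D3(BJ)/def2-SVP//B3LYP-D3(BJ)/def2-SVP in the gas phase that comes to 11.9 kcal/mol. For the remaining two entries, functional and basis set both differ from those of the optimisation. One of them brings a barrier in electronic energy above the reactant at its lowest located minimum at M06-2X/def2-TZVP//B3LYP-D3(BJ)/def2-SVP in the gas phase that comes to 15.7 kcal/mol. The other brings a barrier in electronic energy above the reactant at its lowest located minimum at ωB97M-V/def2-TZVP//B3LYP-D3(BJ)/def2-SVP in the gas phase that comes to 13.7 kcal/mol.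

Now the reaction energies, in the same order of levels. We start this second column with a reaction energy of 0.4 kcal/mol in electronic energy between the separate, relaxed molecules of the two sides at B3LYP-D3(BJ)/def2-SVP in the gas phase. Beneath it goes a reaction energy of 0.1 kcal/mol in electronic energy between the separate, relaxed molecules of the two sides at B3LYP-D3(BJ)/6-31G(d)//B3LYP-D3(BJ)/def2-SVP in the gas phase. Then comes a reaction energy of 0.5 kcal/mol in electronic energy between the separate, relaxed molecules of the two sides at PBE0-D3(BJ)/def2-SVP//B3LYP-D3(BJ)/def2-SVP in the gas phase. The next line holds a reaction energy of 0.1 kcal/mol in electronic energy between the separate, relaxed molecules of the two sides at M06-2X/def2-TZVP//B3LYP-D3(BJ)/def2-SVP in the gas phase. The column closes with a reaction energy of 0.3 kcal/mol in electronic energy between the separate, relaxed molecules of the two sides at ωB97M-V/def2-TZVP//B3LYP-D3(BJ)/def2-SVP in the gas phase.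

Let us go back to the barriers and hold each entry up against the level of the optimisation, keeping the same order. For the exchange of basis set, in electronic energy in the gas phase, the change from B3LYP-D3(BJ)/def2-SVP to B3LYP-D3(BJ)/6-31G(d)//B3LYP-D3(BJ)/def2-SVP moves the barrier, counted from the reactant at its lowest located minimum, by 0.7 kcal/mol, which counts as about the same. For the next entry on the board, in electronic energy in the gas phase, the change from B3LYP-D3(BJ)/def2-SVP to PBE0-D3(BJ)/def2-SVP//B3LYP-D3(BJ)/def2-SVP moves the barrier, counted from the reactant at its lowest located minimum, by 0.1 kcal/mol, which counts as about the same. Turning to the two remaining entries, in electronic energy in the gas phase, the change from B3LYP-D3(BJ)/def2-SVP to M06-2X/def2-TZVP//B3LYP-D3(BJ)/def2-SVP raises the barrier, counted from the reactant at its lowest located minimum, by 3.7 kcal/mol. And at the end of the column, in electronic energy in the gas phase, the change from B3LYP-D3(BJ)/def2-SVP to ωB97M-V/def2-TZVP//B3LYP-D3(BJ)/def2-SVP raises the barrier, counted from the reactant at its lowest located minimum, by 1.6 kcal/mol.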